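Question: for the cycloaddition of `[CH2:5]=[CH:7][C:1](=[O:2])C(F)(F)F` with `[CH:6]1=[CH:3]OCCC1`, how does the computed barrier depend on the level at which the energy is evaluated?

The bonds change within a ring of six reacting atoms at the saddle point: O2, C1, C7, C5, C3 and C6, in the endo arrangement. Four of these atoms come from the enone `FC(F)(F)[C:1]([CH:7]=[CH2:5])=[O:2]`, where C1 bears the trifluoromethyl group and the carbonyl oxygen O2, and C7 links C1 to the methylene end C5. The other two, C3 and C6, are the alkene carbons of `C1CO[CH:3]=[CH:6]C1`, and C3 is the one bonded to the ring oxygen. Reading the whole reaction, `FC(F)(F)[C:1]([CH:7]=[CH2:5])=[O:2].C1CO[CH:3]=[CH:6]C1>>FC(F)(F)[C:1]1=[CH:7][CH2:5][C@@H:3]2OCCC[C@@H:6]2[O:2]1`, two bonds form: C5-C3 forms, and O2-C6 forms. Within the enone, C5-C7 drops to a single bond, C7-C1 rises to a double bond, and C1-O2 drops to a single bond. In the other partner, C3-C6 drops to a single bond. The product `FC(F)(F)[C:1]1=[CH:7][CH2:5][C@@H:3]2OCCC[C@@H:6]2[O:2]1` thus holds two fused six-membered rings that share the C3-C6 bond.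

The saddle point and the minima on both sides were optimised at B3LYP-D3(BJ)/def2-SVP in the gas phase; each other level is a single point on those structures. What is open is this: what does each change of level do to the barrier, and by how much? How high is the barrier at each level?

A convention is needed before any energy appears: barriers are counted from the separated molecules; unless something else is named they are given in electronic energy, in the gas phase, at B3LYP-D3(BJ)/def2-SVP.

The shifts come first, beginning with the levels nearest in name to the geometry's own. With the same basis set, going from B3LYP-D3(BJ)/def2-SVP to B3LYP/def2-SVP//B3LYP-D3(BJ)/def2-SVP, in electronic energy in the gas phase, raises the barrier, counted from the separated molecules, by 8.8 kcal/mol. For the second of these levels, going from B3LYP-D3(BJ)/def2-SVP to B3LYP/6-31G(d)//B3LYP-D3(BJ)/def2-SVP, in electronic energy in the gas phase, raises the barrier, counted from the separated molecules, by 8.1 kcal/mol. Next come the two levels of the following family. For one of them, going from B3LYP-D3(BJ)/def2-SVP to M06-2X/6-311+G(d,p)//B3LYP-D3(BJ)/def2-SVP, in electronic energy in the gas phase, raises the barrier, counted from the separated molecules, by 5.9 kcal/mol. For its companion, going from B3LYP-D3(BJ)/def2-SVP to M06-2X/def2-TZVP//B3LYP-D3(BJ)/def2-SVP, in electronic energy in the gas phase, raises the barrier, counted from the separated molecules, by 8.0 kcal/mol. For the remaining level, going from B3LYP-D3(BJ)/def2-SVP to ωB97M-V/def2-TZVP//B3LYP-D3(BJ)/def2-SVP, in electronic energy in the gas phase, raises the barrier, counted from the separated molecules, by 8.1 kcal/mol.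

Now the barriers themselves, in the same order. The starting value of all these shifts is a 15.5 kcal/mol barrier in electronic energy above the separated molecules at B3LYP-D3(BJ)/def2-SVP in the gas phase. The single point that comes next yields a 24.3 kcal/mol barrier in electronic energy above the separated molecules at B3LYP/def2-SVP//B3LYP-D3(BJ)/def2-SVP in the gas phase. Then the calculation finds a 23.6 kcal/mol barrier in electronic energy above the separated molecules at B3LYP/6-31G(d)//B3LYP-D3(BJ)/def2-SVP in the gas phase. The fourth entry is a 21.4 kcal/mol barrier in electronic energy above the separated molecules at M06-2X/6-311+G(d,p)//B3LYP-D3(BJ)/def2-SVP in the gas phase. Its companion has a 23.4 kcal/mol barrier in electronic energy above the separated molecules at M06-2X/def2-TZVP//B3LYP-D3(BJ)/def2-SVP in the gas phase. The series closes with a 23.6 kcal/mol barrier in electronic energy above the separated molecules at ωB97M-V/def2-TZVP//B3LYP-D3(BJ)/def2-SVP in the gas phase.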